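`CCC(=O)/[C:6]([CH:5]=[CH2:11])=[CH:4]/[CH:2]=[CH:1]\[CH3:9]>>CCC(=O)[C:6](=[CH:5]/[CH3:11])/[CH:4]=[CH:2]\[CH:1]=[CH2:9]`

`CC(C)(C)O/[C:6]([CH:5]=[CH2:11])=[CH:4]/[CH:2]=[CH:1]\[CH3:9]>>CC(C)(C)O[C:6](=[CH:5]/[CH3:11])/[CH:4]=[CH:2]\[CH:1]=[CH2:9]`

Each of the two reactions drawn here, read from left to right, is a [1,7]-sigmatropic hydrogen shift.

One group on C6 is the whole difference: the propanoyl member has a propanoyl group there, bound through its carbonyl carbon, and the tert-butoxy member has a tert-butoxy group, bound through its oxygen. Each reactant is an open-chain triene, and the atoms to follow run C9, C1, C2, C4, C6, C5, C11. C9 is a methyl carbon on C1, and C11 is a terminal methylene carbon on C5. H9 moves from C9 to C11: H9-C11 forms and H9-C9 breaks. Along the chain, C9-C1, C2-C4 and C6-C5 each rise to a double bond, and C1-C2, C4-C6 and C5-C11 each drop to a single bond. The changed group sits on C6, which has no bond to H9 at either end of the reaction. C6 is bonded to C5, and C5 to C11, so the group stands one atom away from the carbon that receives H9. From C6, the way to C9 runs through C4, C2 and C1. C6 itself belongs to the chain of changing carbon-carbon bonds. Each product is again a triene with its group on C6, now with a terminal methylene carbon at C9 and a methyl carbon at C11.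

Both members' barriers are counted from the reactant at its lowest located minimum; the kind of energy and the level stay the same throughout: electronic energy, at B3LYP-D3(BJ)/def2-SVP; at 1.0 kcal/mol or less a gap counts as too close to call; each structure is the one optimised in the gas phase, and the solvent model is laid on it by a single point.

In the gas phase the calculation gives 19.1 kcal/mol for the propanoyl member and 22.9 kcal/mol for the tert-butoxy member: the propanoyl member has the lower one, by 3.8 kcal/mol.

In a conductor-like polarizable continuum model of toluene, the propanoyl member has a barrier of 19.4 kcal/mol and the tert-butoxy member one of 23.2 kcal/mol: the two lie 3.8 kcal/mol apart, and the propanoyl member has the lower barrier.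

With the change of medium the propanoyl member's barrier moves by +0.3 kcal/mol and the tert-butoxy member's by +0.3 kcal/mol; the gap, the tert-butoxy member's barrier less the propanoyl member's, stays at +3.8 kcal/mol: no move, to the tenth.

Across 164 counted pairs of 66 reactions in this class, the sizes of the moves have these medians: 0.3 kcal/mol for a barrier, 0.1 kcal/mol for a gap; for eight of ten gaps the move is 0.3 kcal/mol or less; among the 102 pairs with a called gap in the gas phase the order is the same in the conductor-like model of toluene for 98, the other way round for none and too close to call for 4; the count holds this pair too.

With a further pair of the class in view, take the gap in the gas phase as the estimate of the gap in the conductor-like model of toluene, usually to within 0.3 kcal/mol; a single barrier is another matter: its median move, 0.3 kcal/mol, is at least twice the gap's, 0.1 kcal/mol; the 0.3 kcal/mol comes from the spread of the gaps' moves and holds nothing of the error of the continuum model.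

This pair's gap moves by 0.0 kcal/mol, within the 0.3 kcal/mol that eight of ten keep; and the order stands: the lower barrier is the propanoyl member's in the gas phase and in the conductor-like model of toluene.

How often such an estimate holds was counted on some computed cases of the class; for further cases it may hold less often.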